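`C[CH:2]=[C:3]=O.CC(C)[CH:1]=[O:8]`

On C2 of methylketene, `C[CH:2]=[C:3]=O`, sit a methyl group and one hydrogen. C2 is joined by a double bond to C3, and C3 carries no substituent of its own: its second double bond goes to an unlabelled oxygen. On C1 of isobutyraldehyde, `CC(C)[CH:1]=[O:8]`, sit one hydrogen and an isopropyl group, whose central carbon is bonded directly to C1 and holds two methyl groups. C1 is joined by a double bond to O8, and O8 bears no other atom. Each of the two carbons C1 and C2 therefore has one carbon group and one hydrogen attached to it. Both molecules are neutral, and neither contains a ring.

The reaction as drawn is `C[CH:2]=[C:3]=O.CC(C)[CH:1]=[O:8]>>CC(C)[C@H:1]1[C@H:2](C)[C:3](=O)[O:8]1`. In this one step, C2-C1 forms, C3-O8 forms, C2-C3 drops to a single bond, and C1-O8 drops to a single bond.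

The product, `CC(C)[C@@H]1OC(=O)[C@H]1C`, is a cyclic ester with a four-membered ring of three carbons and one oxygen. With its labels it reads `CC(C)[C@H:1]1[C@H:2](C)[C:3](=O)[O:8]1`. Going round the ring, C1 is bonded to C2, C2 to C3, C3 to O8, and O8 back to C1. The isopropyl group remains on C1, which keeps its hydrogen. The methyl group remains on C2, which also keeps its hydrogen, so the two groups stand on neighbouring ring atoms. The unlabelled oxygen remains on C3 as the carbonyl oxygen of the ester, and O8 is the ring oxygen. As drawn, C1 and C2 each carry a specified configuration.

30 reactions that we have computed ourselves make up a card of this reaction's class: each, as drawn, a [2+2] cycloaddition of a ketene with a carbonyl compound to a beta-lactone, each with a path that joins its two ends; all of them pair a monosubstituted ketene with an aliphatic aldehyde, come from parent structures in which the group on the ketene's end carbon and the group on the aldehyde's carbonyl carbon are varied, and have 7 to 9 non-hydrogen atoms in all. The level is ωB97M-V/def2-TZVP//B3LYP-D3(BJ)/def2-SVP in the gas phase, the energies are electronic, and a barrier counts from the separated molecules. The card's median barrier is 18.2 kcal/mol, and eight of ten of its barriers lie between 11.7 kcal/mol and 23.1 kcal/mol. Tried on its own members, each left out in turn, the median of the others misses the calculated barrier by 3.0 kcal/mol on the mean; 50% of these estimates lie within two kcal/mol. The card's estimate for this reaction, made without it, comes to 18.2 kcal/mol. Computed for this reaction itself, the barrier is 22.5 kcal/mol. This barrier lies inside the span in which eight of ten of the card's barriers lie. The estimate is 4.3 kcal/mol too low; this miss is larger than the card's mean error, 3.0 kcal/mol. At the saddle point, for C2-C1 the card's middle eight tenths run from 2.32 Å to 2.46 Å, the card's estimate is 2.39 Å, the calculated length 2.40 Å; for C3-O8 the card's middle eight tenths run from 1.59 Å to 1.80 Å, the card's estimate is 1.75 Å, the calculated length 1.71 Å. The saddle point is early, judged by how far the bond changes have come.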